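The forecaster in this case had the drawn structures in front of it, together with the bonds that change and what was asked, and it had no number from the calculation. The reaction as drawn is `c1(c2scc(c2n[c:1](n1)[Cl:9])Br)-n1ncnc1.c1n[n-:6]cc1>>[Cl-:9].c12c(n[c:1](nc2-n2cncn2)-[n:6]2cccn2)c(cs1)Br`. Two bonds change: C1-N6 forms and Cl9-C1 breaks. The substrate is built from a six-membered ring with two nitrogens, fused to a five-membered ring that holds sulfur and bears bromine. A triazolyl group stands on the six-membered ring. C1 bears Cl9 and lies between the two ring nitrogens, and the pyrazolide carries its negative charge on N6 as drawn. As drawn, the step is an attack of an anion on an aromatic carbon that bears a halogen.

The forecaster reasoned that both ring nitrogens beside C1 could take up negative charge. It thought the triazolyl group and the bromine-bearing thiophene ring would make the ring system more electron-poor. C1 should then be strongly electrophilic. Against this, the forecaster judged the pyrazolide to be a delocalised, fairly weak nucleophile. It argued that the two partners would have to give up part of their mutual binding to reach the attack geometry. The barrier should therefore stay above nothing, and the forecaster expected the strong electron demand of the ring to hold it down. The forecaster pictured N6 and Cl9 both partly bonded to C1 at the transition state. It expected C1-N6 to be longer than a normal single bond, and it expected Cl9-C1 to be moderately stretched.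

In what follows, the scale is gas-phase free energy (298 K, 1 atm, Grimme's treatment of low modes), from the two partners' complex, save where noted. The energies and geometries rest on a neural network potential, OrbMol v2. The step has a 7.8 kcal/mol barrier. The blind guess of 11.0 kcal/mol for the barrier lay 3.2 kcal/mol too high. For the step as a whole, the computation yields a reaction energy that comes to -29.2 kcal/mol between the two end minima, with the products still together as one complex. The barrier is that of one starting conformer.

Now the saddle point itself, where GFN2-xTB supplied both the charges and the Wiberg bond orders. Between the two partners, the pyrazolide has given up charge at the transition state, and the substrate has taken up charge at the transition state. The two changing bonds appear as C1-N6 with a bond order of 0.36 at the saddle point and Cl9-C1 with a bond order of 0.94. For the new bond between N6 and C1, the optimised structures show C1-N6 at 1.42 Å at the end of the path and a C1-N6 distance of 2.07 Å at the transition state. The guess of 1.87 Å for C1-N6 was 0.20 Å too short. The bond to chlorine has Cl9-C1 measuring 1.74 Å at the reactant end of the path and a Cl9-C1 distance of 1.76 Å in the transition state. The guess of 2.05 Å for Cl9-C1 ended up 0.29 Å too long. The potential was fitted to ωB97M-V in def2-TZVPD. The energy of the saddle point was lowered by three tenths of a kcal/mol, to agree with DFT on similar steps.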